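In `F[C:7]([CH:8]=[CH2:5])=[CH2:9].C/[CH:3]=[CH:2]/C=O>>C[C@@H:3]1[CH2:5][CH:8]=[C:7](F)[CH2:9][C@H:2]1C=O`, the bonds to be made are C5-C3 and C9-C2.

As drawn, from left to right, this step is a Diels-Alder reaction.

Which bonds have to be broken? None outright. C3-C2, C5-C8 and C7-C9 each drop to a single bond, and C8-C7 rises to a double bond.

What are the two molecules? The diene `[CH2:5]=[CH:8][C:7](=[CH2:9])F` is a chain of four carbons, C9, C7, C8 and C5, with double bonds C7-C9 and C5-C8 and a fluorine on C7. The dienophile `C/[CH:3]=[CH:2]/C=O` is an unsaturated aldehyde, trans as drawn, with its double bond C3-C2, a methyl group on C3 and a formyl group on C2.

Which ends are joined? The methylene end C5 is joined to C3, the carbon with the methyl group. The methylene end C9, neighbour of the fluorine-bearing C7, is joined to C2, the carbon with the formyl group.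

What is new in `C[C@@H]1CC=C(F)C[C@H]1C=O`? It has a ring of six carbons, and its double bond carries the fluorine.

What shape does the saddle point have? The reacting atoms form a ring of six atoms there. The arrangement is endo, with the formyl group as reference, and that carbonyl group is s-cis.

One level throughout, B3LYP-D3(BJ)/def2-SVP, gas phase, geometries and harmonic frequencies included; in this class two molecules meet at the saddle point; each barrier is taken from the separated molecules.

The energy that vibrations keep at absolute zero, the zero-point energy, differs between starting point and saddle point: that difference is added to the electronic barrier.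

+1.9 kcal/mol: that is the correction of this step, whose barrier is 13.9 kcal/mol in electronic energy and 15.8 kcal/mol with zero-point energy.

Among 3,922 steps of this class the correction runs from +1.3 kcal/mol to +2.1 kcal/mol in four cases of five, with +1.7 kcal/mol as its median; the step told here lies inside that range.

Adding 1.7 kcal/mol to the electronic barrier of each of these steps gave the one with zero-point energy to within 0.4 kcal/mol in at least four cases in five: the margin to keep.

This step's own sum, 15.6 kcal/mol, misses the computed 15.8 kcal/mol by 0.2 kcal/mol: inside the margin.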